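On seeing `COc1cccc([N:2]=[N+:3]=[N-:7])c1.C[C:8]#[CH:1]>>COc1cccc(-[n:2]2[n:3][n:7][cH:1][c:8]2C)c1`, the forecaster thought that the methoxy group would do little electronically because it stands meta to the azide.

The step drawn here, read from left to right, is a 1,3-dipolar cycloaddition of an azide to an alkyne. Partner A is `COc1cccc([N:2]=[N+:3]=[N-:7])c1`, which bears N2, N3 and N7, and partner B is `[CH:1]#[C:8]C`, which bears C1 and C8. N2 carries the aryl ring, N7 is the terminal nitrogen of the azide, C8 carries the methyl group and C1 carries the alkyne hydrogen. The bonds N2-C8 and N7-C1 form in the same step. The product holds a five-membered ring of three nitrogens and two carbons, with the aryl and methyl groups on neighbouring ring atoms.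

How high should the barrier be? The forecaster reasoned that the aryl group would mainly delocalize the azide somewhat and get in the way at N2. It argued that the methyl group would raise the alkyne orbitals slightly and would stand in the way at the carbon that must meet N2. With these effects the barrier should stand a little above that of the unsubstituted reaction.

What should the forming bonds look like at the transition state? The forecaster mistook N7 for the more nucleophilic end of the azide, which is in fact the substituted nitrogen N2, and judged N7 to be the more open end. C1 should likewise be the more open alkyne carbon. On both counts N7-C1 was expected to be the shorter of the two bonds, with the encumbered N2-C8 the longer.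

Where should the transition state stand on the path? Both distances were expected to lie short of full bonds yet inside van der Waals contact. The forecaster reasoned that azide and alkyne would be only modestly bent, and that the transition state would sit in the middle of the path.

What kind of path does the calculation find? The path has a single stage, and the saddle point on it carries a single imaginary frequency of 421i cm-1.

How much does the climb cost? Energies are given in electronic energy at ωB97M-V/def2-TZVP//B3LYP-D3(BJ)/def2-SVP in the gas phase and a barrier is counted from the complex of the two partners, unless something else is named. Keeping the structures of the saddle point and of the minima on both sides as B3LYP-D3(BJ)/def2-SVP gave them, the barrier in electronic energy above the complex of the two partners in the gas phase is 20.9 kcal/mol at B3LYP-D3(BJ)/def2-SVP, 24.6 kcal/mol at M06-2X/6-31G(d), 26.1 kcal/mol at ωB97X-D/6-311+G(d,p), 25.1 kcal/mol at ωB97X-D/def2-SVP and 25.7 kcal/mol at ωB97M-V/def2-TZVP. The blind forecast of 26.0 kcal/mol for the barrier in electronic energy above the complex of the two partners at ωB97M-V/def2-TZVP//B3LYP-D3(BJ)/def2-SVP in the gas phase proved 0.3 kcal/mol too high, which counts as a hit.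

How is the cost shared between the partners? The electronic distortion energy of partner A at B3LYP-D3(BJ)/def2-SVP in the gas phase, 19.8 kcal/mol, is larger than that of partner B, 8.2 kcal/mol. Against this distortion stands an electronic interaction energy of -13.6 kcal/mol between the two distorted partners at the transition state at B3LYP-D3(BJ)/def2-SVP in the gas phase. The whole step carries a reaction energy that comes to -65.4 kcal/mol in electronic energy between the minima at the two ends of the path at ωB97M-V/def2-TZVP//B3LYP-D3(BJ)/def2-SVP in the gas phase.

Now the two forming bonds, one at a time. The optimised saddle point has N7-C1 at 2.08 Å at the transition state. The forecast of 2.15 Å for N7-C1 proved 0.07 Å too long, which counts as a hit. The same structure has N2-C8 at 2.29 Å. The forecast of 2.35 Å for N2-C8 proved 0.06 Å too long, which counts as a hit. For comparison, the ring at the close of the step has N2-C8 at 1.37 Å at the product end of the path and N7-C1 at 1.36 Å. The imaginary mode moves both bonds: N7-C1 makes up 68% of the stretching of the two forming bonds in the imaginary mode, and N2-C8 makes up 32% of the stretching of the two forming bonds in the imaginary mode.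

One question remains: where on the path does the saddle point stand? By bond order is meant the Wiberg bond order in the IAO basis, by charge the IAO charge, at B3LYP-D3(BJ)/def2-SVP. The bond order of N2-C8 at the transition state, 0.24, is smaller than that of N7-C1, 0.35. Inside the partners, the saddle point has N2-N3 with a bond order of 1.41 at the transition state and N3-N7 with a bond order of 2.10 in partner A, and C8-C1 with a bond order of 2.52 in partner B. N2-C8 has made 19% of its change in bond order, and N7-C1 has made 26% of its change in bond order. The two forming bonds have made 22% of their change in bond order on average. The blind forecast that the transition state would be central does not hold: the saddle point is early.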